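Start with the ring of atoms in which the bonds change, and read it off the reaction as drawn: `[N-:9]=[N+:5]=[O:4].C[C:1]#[C:3]c1cccc(C#N)c1>>C[c:1]1[n:9][n:5][o:4][c:3]1-c1cccc(C#N)c1`. As drawn, from left to right, this step is a 1,3-dipolar cycloaddition of nitrous oxide to an alkyne.

Which molecules stand on the two sides? On the left you have nitrous oxide, an open chain of three atoms, N9, N5 and O4, drawn with two double bonds, a negative charge on N9 and a positive charge on N5. Beside it stands the alkyne, whose triple bond joins C1 and C3. What sits on those two carbons? C1 carries a methyl group. C3 carries a benzene ring, and that ring bears a cyano group meta to the alkyne. On the right you find one molecule, built around a five-membered ring that runs O4, N5, N9, C1, C3 and closes back on O4.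

Which bonds are new? O4-C3 forms, joining the oxygen end of the chain to the carbon that bears the benzene ring. N9-C1 forms, joining the nitrogen end of the chain to the carbon that bears the methyl group. And what is gone? The formal charges on N9 and N5 are absent from the product as drawn. The triple bond of the alkyne is gone too, and its two carbons are neighbours in the new ring.

The level is B3LYP-D3(BJ)/def2-SVP in the gas phase, for geometries and harmonic frequencies too; both reaction energies are differences between the separate, relaxed molecules of the two sides, product side less reactant side; in this class two molecules become one. The electronic reaction energy of this step, -42.8 kcal/mol, becomes -39.3 kcal/mol with zero-point energy: the correction amounts to +3.5 kcal/mol. Every vibration keeps some energy even at absolute zero, its zero-point energy; where two molecules join, part of their translation and rotation turns into new vibrations, which add to the product side's zero-point energy. Across all classes, over 22,029 computed steps in which two molecules become one (none larger than 28 non-hydrogen atoms), +4.5 kcal/mol is the median correction, and from +3.4 kcal/mol to +5.6 kcal/mol lie four in five; for a similar step of a class not counted here: add 4.5 kcal/mol to its electronic reaction energy; margin 1.1 kcal/mol. That count is mostly of cycloadditions, though, and a whole class of any kind can lie outside its margin. Among 56 counted steps of this class the median correction is +3.5 kcal/mol; +3.2 kcal/mol to +3.9 kcal/mol holds four in five; the step told here stands inside that range. The finer rule puts the reaction energy with zero-point energy of a further step of the class at its electronic reaction energy plus 3.5 kcal/mol, margin 0.4 kcal/mol, that range's farthest reach from its median; neither margin says how accurate a reaction energy is at this level: each measures the spread of the correction. On this step, by the count of molecules alone, -42.8 kcal/mol plus 4.5 kcal/mol gives -38.3 kcal/mol, 1.0 kcal/mol from the computed -39.3 kcal/mol: inside the count's margin of 1.1 kcal/mol. The class's rule on this step: -42.8 kcal/mol plus 3.5 kcal/mol gives -39.3 kcal/mol, which is the computed value to the tenth; the nearer estimate is the class's.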